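Which bonds have to be made and broken in `c1coc(-[c:4]2nc[cH:9][n:1][n:7]2)c1.COCC[C:2]#[CH:5]>>COCC[c:2]1[c:4](-c2ccco2)nc[cH:9][cH:5]1.[N:1]#[N:7]`? C4-C2 and C9-C5 form, and C4-N7 and N1-C9 break. A careful reader checks this against the drawing. The six-membered ring of `c1coc(-[c:4]2nc[cH:9][n:1][n:7]2)c1` holds C4, which carries the furan ring, then an unlabelled nitrogen, an unlabelled carbon, C9, N1 and N7. The alkyne `[CH:5]#[C:2]CCOC` brings C2, which carries the methoxyethyl chain, and C5, which carries a hydrogen. On the product side N1 and N7 have left as dinitrogen, and a new six-membered ring holds C2 and C5 as its new members, with the chain on C2 next to the furan ring on C4.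

What class does this step belong to, and what lies beyond its saddle point? The step drawn here, read from left to right, is a Diels-Alder reaction of a triazine or pyridazine with an alkyne in which dinitrogen leaves in the same kinetic step. From the saddle point the path followed at this level leads down to the aromatic ring and dinitrogen and passes the bicyclic adduct's geometry without stopping at a minimum.

A sceptic asks next where the structures come from. The saddle point and the minima on both sides were optimised at B3LYP-D3(BJ)/def2-SVP, and each other level in this text is a single point on those geometries. None of the energies can be read off the drawing, so each has to come from the calculation. How high is the barrier at the geometry's own level? What do the other levels give on these structures? How far does each stand from the geometry's own level?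

One convention comes before any number: here the level is B3LYP-D3(BJ)/def2-SVP in the gas phase, energies are told in electronic energy and a barrier is measured from the separated molecules, save where something else is named. The geometry's own level yields a 19.8 kcal/mol barrier at B3LYP-D3(BJ)/def2-SVP in the gas phase, in electronic energy, above the separated molecules.

Which barriers do the single points bring? Taking one functional after another, the series opens with a 31.0 kcal/mol barrier at B3LYP/def2-SVP//B3LYP-D3(BJ)/def2-SVP in the gas phase, in electronic energy, above the separated molecules. A change of basis set brings a 23.7 kcal/mol barrier at B3LYP-D3(BJ)/def2-TZVP//B3LYP-D3(BJ)/def2-SVP in the gas phase, in electronic energy, above the separated molecules. With another functional the calculation comes to a 22.8 kcal/mol barrier at ωB97X-D/def2-SVP//B3LYP-D3(BJ)/def2-SVP in the gas phase, in electronic energy, above the separated molecules. The series closes with a 24.1 kcal/mol barrier at ωB97M-V/def2-TZVP//B3LYP-D3(BJ)/def2-SVP in the gas phase, in electronic energy, above the separated molecules.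

The two ends of the path need the same questioning. What does the whole step release at each level? The geometry's own level yields a -98.7 kcal/mol reaction energy at B3LYP-D3(BJ)/def2-SVP in the gas phase, in electronic energy, between the separate, relaxed molecules of the two sides. In the same order, the series opens with a -93.5 kcal/mol reaction energy at B3LYP/def2-SVP//B3LYP-D3(BJ)/def2-SVP in the gas phase, in electronic energy, between the separate, relaxed molecules of the two sides. Next stands a -96.6 kcal/mol reaction energy at B3LYP-D3(BJ)/def2-TZVP//B3LYP-D3(BJ)/def2-SVP in the gas phase, in electronic energy, between the separate, relaxed molecules of the two sides. Then come a -100.6 kcal/mol reaction energy at ωB97X-D/def2-SVP//B3LYP-D3(BJ)/def2-SVP in the gas phase, in electronic energy, between the separate, relaxed molecules of the two sides and a -99.9 kcal/mol reaction energy at ωB97M-V/def2-TZVP//B3LYP-D3(BJ)/def2-SVP in the gas phase, in electronic energy, between the separate, relaxed molecules of the two sides.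

Now the last question, on the barriers alone: how far does each stand from the geometry's own level? What does the dispersion term contribute? At B3LYP-D3(BJ)/def2-SVP, in electronic energy, the D3(BJ) dispersion term lowers the barrier, counted from the separated molecules, by 11.2 kcal/mol. What does the change of basis set do? Set against B3LYP-D3(BJ)/def2-SVP, B3LYP-D3(BJ)/def2-TZVP//B3LYP-D3(BJ)/def2-SVP raises the barrier, counted from the separated molecules, by 3.9 kcal/mol; both barriers are in electronic energy in the gas phase. And the two remaining levels, in turn? Set against B3LYP-D3(BJ)/def2-SVP, ωB97X-D/def2-SVP//B3LYP-D3(BJ)/def2-SVP raises the barrier, counted from the separated molecules, by 3.0 kcal/mol; both barriers are in electronic energy in the gas phase. Set against B3LYP-D3(BJ)/def2-SVP, ωB97M-V/def2-TZVP//B3LYP-D3(BJ)/def2-SVP raises the barrier, counted from the separated molecules, by 4.3 kcal/mol; both barriers are in electronic energy in the gas phase.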